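`CC[C:6](C)=[N+:1]=[N-:7].c1cc([C:9]#[CH:4])ccn1>>CC[C@@:6]1(C)[N:1]=[N:7][CH:4]=[C:9]1c1ccncc1`

`CC[C:6](C)=[N+:1]=[N-:7].COC(=O)C[C:9]#[CH:4]>>CC[C@@:6]1(C)[N:1]=[N:7][CH:4]=[C:9]1CC(=O)OC`

As drawn, from left to right, either reaction is a 1,3-dipolar cycloaddition of a diazo compound to an alkyne.

Common to the 4-pyridyl member and the (methoxycarbonyl)methyl member is the diazo compound: C6 carries a methyl and an ethyl group and is double-bonded to N1, which bears the positive formal charge and is joined to the terminal N7, which bears the negative one. Common to both as well is the alkyne unit, in which C9 and C4 are joined by a triple bond and C4 carries a hydrogen. In both reactions two bonds form, C6-C9 and N7-C4, and no bond breaks as drawn. C6-N1 is double in the diazo compound and single in the product; C9-C4 is triple in the alkyne and double in the product. The one group changed is the substituent on C9, an atom that gains a bond: the 4-pyridyl member has a pyridine ring attached there through the ring carbon opposite its nitrogen, and the (methoxycarbonyl)methyl member has a methylene carbon that carries a methyl ester. Each product is a ring of five atoms, C6, N1, N7, C4 and C9, with the changed group on C9 and with the methyl and ethyl groups on C6.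

Electronic energy and the gas phase apply to every barrier here; the zero of both barriers is the separated molecules; gaps of 1.0 kcal/mol or less are left uncalled; the geometries come from B3LYP-D3(BJ)/def2-SVP for both levels. The barriers at M06-2X/def2-TZVP are 12.1 kcal/mol for the 4-pyridyl member and 13.9 kcal/mol for the (methoxycarbonyl)methyl member, a gap of 1.8 kcal/mol with the 4-pyridyl member as the lower. At ωB97M-V/def2-TZVP one finds a barrier of 10.2 kcal/mol for the 4-pyridyl member and of 11.8 kcal/mol for the (methoxycarbonyl)methyl member: the 4-pyridyl member has the lower barrier, by 1.6 kcal/mol. Going from M06-2X/def2-TZVP to ωB97M-V/def2-TZVP, the barrier of the 4-pyridyl member moves by -1.9 kcal/mol, that of the (methoxycarbonyl)methyl member by -2.1 kcal/mol; with its sign, as the (methoxycarbonyl)methyl member's barrier less the 4-pyridyl member's, the gap reads +1.8 kcal/mol and then +1.6 kcal/mol: a move of 0.2 kcal/mol. With 329 pairs of 315 reactions of this class counted, the same change of level moves a barrier by 1.7 kcal/mol in the median and a pair's gap by 0.2 kcal/mol, sizes without sign; eight of ten gaps move by 0.5 kcal/mol or less; of the 252 pairs whose gap is called at M06-2X/def2-TZVP, the order at ωB97M-V/def2-TZVP is the same in 239, the reverse in none and too close to call in 13; this pair is one of those counted. As for a further pair of this class, the gap at ωB97M-V/def2-TZVP is estimated as the gap at M06-2X/def2-TZVP, plus or minus 0.5 kcal/mol in eight cases of ten; against a gap's 0.2 kcal/mol, a barrier's own median move is 1.7 kcal/mol: twice as much or more; how true either level is lies outside these numbers. The gap of this pair moves by 0.2 kcal/mol, which lies within the 0.5 kcal/mol that covers eight cases of ten; the order of the two holds, with the 4-pyridyl member the lower at M06-2X/def2-TZVP as at ωB97M-V/def2-TZVP.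

How often such an estimate holds was counted on some computed cases of the class; for further cases it may hold less often.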